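`C[BH-:8](C)[O+:4]=[C:2]1CCCC1`

Notes to self, reacting atoms as drawn: two methyl groups sit on B8, and C2 is a member of a five-membered carbon ring, with a ring methylene carbon on each side: `C[BH-:8](C)[O+:4]=[C:2]1CCCC1>>C[B:8](C)[O:4][CH:2]1CCCC1`.

As drawn, from left to right, this step is a hydride shift from boron to carbon in the Lewis adduct of a borane and a carbonyl compound.

In the reactant, B8 has four bonds, to two methyl carbons, H8 and O4, and carries the formal negative charge. O4 carries the formal positive charge and is double-bonded to C2, which bears no hydrogen. The product is neutral, with three bonds at B8, to two methyl carbons and O4. O4 there has two single bonds, to B8 and C2, and C2 is a saturated carbon bearing the former H8. H8 passes from B8 to C2: B8-H8 breaks and H8-C2 forms. In the same step C2-O4 drops to a single bond.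

A barrier is counted from the reactant at its lowest located minimum; nothing was optimised in a solvent model: the gas-phase geometries are kept, and the energy in such a model is computed on them as they are; all barriers rest on electronic energies from B3LYP-D3(BJ)/def2-SVP. This step's barrier stands at 13.2 kcal/mol in the gas phase and at 15.8 kcal/mol in a conductor-like polarizable continuum model of acetonitrile; the shift with the change of medium is +2.6 kcal/mol. Among the steps counted for the class, 257 in all, the shifts centre on a median of +2.8 kcal/mol, with eight of ten inside +2.0 kcal/mol to +3.4 kcal/mol; this step, itself counted, lies within that span. Turning to a further step of this class, the barrier in the gas phase plus 2.8 kcal/mol serves as the estimate of the one in the conductor-like model of acetonitrile; the margin that goes with the estimate is 0.8 kcal/mol, the farthest that the span runs from its median; the margin takes up the spread of the shift: how near a continuum model comes to a real solvent is another matter. Carried out on this step, the rule gives 13.2 kcal/mol plus 2.8 kcal/mol, that is 16.0 kcal/mol; in the conductor-like model of acetonitrile the calculation finds 15.8 kcal/mol; the gap, 0.2 kcal/mol, lies inside the margin; the barrier in the gas phase, left as it is, lies 2.6 kcal/mol from the value computed in the conductor-like model of acetonitrile.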